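`F[C:5]F.COC[C:1](C)=[CH2:2]`

Look at what sits around the double bond. In both alkenes C2 is a plain methylene end and C1 carries a methyl group plus one other group, and that other group is all that differs. In `[CH2:2]=[C:1](C)COC` it is methoxymethyl: C1 is bonded to a methylene carbon that holds the ether oxygen. In `[CH2:2]=[C:1](C)C(F)(F)F` it is trifluoromethyl: C1 is bonded to a carbon that holds three fluorines. The other partner is the same both times, `F[C:5]F`, with C5 as its carbon.

The reaction as drawn for the methoxymethyl member is `F[C:5]F.COC[C:1](C)=[CH2:2]>>COC[C@@:1]1(C)[C:5](F)(F)[CH2:2]1`, and for the trifluoromethyl member it is `F[C:5]F.C[C:1](C(F)(F)F)=[CH2:2]>>C[C@@:1]1(C(F)(F)F)[C:5](F)(F)[CH2:2]1`. C5-C2 forms, C5-C1 forms, and C2-C1 drops to a single bond. Each product has a three-membered ring, with two fluorines on one ring carbon. The changed group stands directly on C1, a reacting atom, and C2 lies next to that atom.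

That leaves three things to ask. How high is the barrier in each member? How long are the two new bonds at the transition state, and does the bond at C1 look different from one member to the other? Where does each step end?

What follows is electronic energy at ωB97M-V/def2-TZVP on geometries from B3LYP-D3(BJ)/def2-SVP in the gas phase, with each barrier counted from the separated molecules, wherever nothing else is named. For the swap from one group to the other, going from the methoxymethyl member to the trifluoromethyl member raises the barrier in electronic energy above the separated molecules at ωB97M-V/def2-TZVP//B3LYP-D3(BJ)/def2-SVP in the gas phase by 2.9 kcal/mol, from 7.6 kcal/mol to 10.5 kcal/mol.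

Now take the ruler to C5-C1, the bond on the atom carrying the changed group, and to its partner C5-C2: C5-C1 at the transition state of the methoxymethyl member, 2.58 Å, is longer than C5-C2, 1.98 Å. Then the trifluoromethyl member: C5-C2 at the transition state of the trifluoromethyl member, 1.96 Å, is shorter than C5-C1, 2.58 Å.

How far has each bond come on its way from the reactants to the product? The bond orders are of Wiberg's kind, in the IAO basis, at B3LYP-D3(BJ)/def2-SVP. Putting distances and bond progress for the two members next to each other, the two members are about the same in the C5-C2 distance, the C5-C1 distance, the share of its change in bond order that C5-C2 has made and the share of its change in bond order that C5-C1 has made, all at the transition state. On the position of the saddle point, the transition state is early in both members.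

The other end of the path is the finished ring: the reaction energy in electronic energy between the separate, relaxed molecules of the two sides at ωB97M-V/def2-TZVP//B3LYP-D3(BJ)/def2-SVP in the gas phase for the methoxymethyl member, -50.5 kcal/mol, is lower than that for the trifluoromethyl member, -48.8 kcal/mol.

Last comes the pair of barriers from the method behind the geometries: the barrier in electronic energy above the separated molecules at B3LYP-D3(BJ)/def2-SVP in the gas phase for the methoxymethyl member, -0.9 kcal/mol, is lower than that for the trifluoromethyl member, 1.9 kcal/mol.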